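`O=[c:9]1[o:7][n:5][c:8](-[c:2]2ccccc2-c2ccncc2)[o:4]1`

Which bonds have to be made and broken among the labelled atoms C2, N5, C8, O4, C9 and O7 in `O=[c:9]1[o:7][n:5][c:8](-[c:2]2ccccc2-c2ccncc2)[o:4]1>>O=[C:9]=[O:7].c1cc[c:2]([N:5]=[C:8]=[O:4])c(-c2ccncc2)c1`?

The step drawn here, read from left to right, is a loss of carbon dioxide from a dioxazolone to an isocyanate (the Lossen type).

What is the starting molecule? It holds a five-membered ring of two carbons, two oxygens and one nitrogen. C9 is bonded to O7 and O4, and it carries a carbonyl oxygen outside the ring. O7 is bonded on to N5, O4 is bonded on to C8, and a double bond joins N5 and C8. Outside the ring, C8 is bonded to C2, a carbon of a benzene ring.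

What stands on the right of the arrow? There are two molecules. Carbon dioxide holds C9, O7 and the carbonyl oxygen that C9 carried from the start. The isocyanate holds the chain C2, N5, C8, O4: the benzene ring is now bonded to N5, a double bond joins N5 and C8, and C8 carries O4 as a terminal oxygen.

Which bonds change, then? One bond is made: C2-N5 forms. Three are lost: C2-C8 breaks, N5-O7 breaks and C9-O4 breaks. Two of these three, N5-O7 and C9-O4, lie in the five-membered ring, and C2-C8 lies outside it. In the drawn structures, C8-O4 rises to a double bond, and O7-C9 rises to a double bond. The benzene ring stays whole and changes its partner at C2, from C8 to N5.

What do the reacting atoms bear? C9 bears its carbonyl oxygen, and N5 bears nothing beyond its ring neighbours on the left. C8 bears the aryl group through C2. C2 has two ring carbons as neighbours: one carries a hydrogen, and the other carries a pyridine ring, joined through the carbon opposite the pyridine nitrogen. None of the bonds of that pyridine ring changes. On the right, the same carbon next to C2 bears the pyridine ring, and C2 bears N5.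

A bond's progress is the share made of its change in Wiberg bond order from end to end of the path; the energies, electronic, in the gas phase, at B3LYP-D3(BJ)/def2-SVP, count from the minimum at the reactant end of the path. This step's barrier is 38.0 kcal/mol and its reaction energy -49.6 kcal/mol. The saddle point in numbers: C2-N5 2.15 Å (bond order 0.18), C2-C8 1.53 Å (bond order 0.85), N5-O7 1.93 Å (bond order 0.35) and C9-O4 2.10 Å (bond order 0.21).

At the saddle point the four forming and breaking bonds have come 44% of their way on the mean; its class, 206 steps computed alike, has a median of 45%, with eight of ten from 44% to 46%: this step lies at the lower edge of that span, within a point of its end. These steps split at their median reaction energy, -46.1 kcal/mol: the more downhill half has its saddle points at a median of 45%, the other half at 45%: within a point of each other: in this class the two halves do not part; this step is of the more downhill half. Three classes, computed alike and ordered by their median reaction energies, each with that median and, behind it, the median of how far the bonds have come at its saddle points: this step's class, 206 steps: -46.1 kcal/mol, 45%; a loss of carbon dioxide from a beta-lactone ([2+2] cycloreversion to an alkene), 167 steps: -14.9 kcal/mol, 59%; a 1,5-electrocyclisation of a vinyldiazo compound to a 3H-pyrazole, 70 steps: -2.4 kcal/mol, 41%. On a next step of this step's class allow for one point to either side of the class's median: eight of ten or more of its steps lie within that. At the more reliable ωB97M-V/def2-TZVP the median reaction energy for the 1,5-electrocyclisation of a vinyldiazo compound to a 3H-pyrazole would be about -9 kcal/mol in place of -2.4 kcal/mol.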